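`COC[NH2+:7][BH3-:1].COC[CH:3]=[O:9]>>COC[NH:7][BH2:1].COC[CH2:3][OH:9]`

`COC[NH2+:7][BH3-:1].C1CC1[CH:3]=[O:9]>>COC[NH:7][BH2:1].C1CC1[CH2:3][OH:9]`

One class holds both reactions shown: taken from left to right as drawn, either one is a transfer of two hydrogens from an amine borane to a carbonyl group.

The single change between the two structures is the group on C3: the methoxymethyl member has a methoxymethyl group there, the cyclopropyl member a cyclopropyl group. On the left-hand side of each reaction stand two molecules. One is the same amine borane, with a methoxymethyl group and H7 on N7, H1 on B1, a formal plus charge on N7 and a formal minus charge on B1. The other is an aldehyde, with C3 double-bonded to O9. On the right-hand side stand an aminoborane and a primary alcohol, neither with a formal charge. For both members, C3-H1 and O9-H7 are new bonds on the right-hand side. B1-H1 and N7-H7 are lost, and C3-O9 drops to a single bond. The changed group sits directly on C3, an atom whose bonds change, on both sides: on the carbonyl carbon at the left, on the carbon carrying H1 and O9 at the right. In the methoxymethyl member the ether oxygen of that group stands two bonds from C3; in the cyclopropyl member a ring carbon is bonded to C3.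

Reactants and products keep the structures optimised at B3LYP-D3(BJ)/def2-SVP, where their harmonic frequencies are computed as well; only the kind of energy changes; level and medium stay B3LYP-D3(BJ)/def2-SVP and the gas phase; either member's reaction energy is a difference between the separate, relaxed molecules of the two sides: right-hand side less left-hand side; a difference of 1.0 kcal/mol or less is too close to call; above that, the lower reaction energy is the more negative or less positive one; each free energy is that of ideal gases at 1 atm and 298.15 K.

The methoxymethyl member's reaction energy in electronic energy amounts to -26.1 kcal/mol, the cyclopropyl member's to -18.6 kcal/mol; the two differ by 7.5 kcal/mol, with the methoxymethyl member the lower.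

In free energy, -23.4 kcal/mol is computed as the reaction energy of the methoxymethyl member, -16.5 kcal/mol as that of the cyclopropyl member: a difference of 6.9 kcal/mol, and the methoxymethyl member lies lower.

The cyclopropyl member's reaction energy less the methoxymethyl member's equals the energy of an exchange on paper, in which the cyclopropyl member's reaction runs forwards and the methoxymethyl member's backwards.

As the kind of energy changes, the methoxymethyl member's reaction energy shifts by +2.7 kcal/mol, the cyclopropyl member's by +2.1 kcal/mol; the difference between the two changes by 0.6 kcal/mol, from +7.5 kcal/mol to +6.9 kcal/mol.

From 249 reactions of this class 271 pairs were formed and counted: 0.4 kcal/mol is the median size of a difference's change, 2.0 kcal/mol that of a reaction energy's shift; in eight pairs out of ten the change is 0.8 kcal/mol or less; of 198 pairs with a lower member in electronic energy, that member is still the lower in free energy in 184, the other one in none, and the call is too close in 14; that count includes this pair.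

On a further pair from this class, take the difference in free energy to be its value in electronic energy: within 0.8 kcal/mol of that value eight times out of ten; the lower member stays the lower in 184 of 198 pairs that can be ranked; single reaction energies are shifted at least twice as much, 2.0 kcal/mol against 0.4 kcal/mol in the median; whether the harmonic treatment is right in itself, these counts do not say.

In this pair the difference changes by 0.6 kcal/mol, within the rule's 0.8 kcal/mol; and the methoxymethyl member keeps the lower reaction energy from electronic energy to free energy.

How often such an estimate holds was counted on some computed cases of the class; for further cases it may hold less often.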